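`C[Si](C)(C)[N:8]=[N+:3]=[N-:2].CO/[CH:4]=[CH:5]/C`

Let us put the bonds on the board. N8-C4 forms and N2-C5 forms, and these are the only two new bonds. The whole change is `C[Si](C)(C)[N:8]=[N+:3]=[N-:2].CO/[CH:4]=[CH:5]/C>>CO[C@H:4]1[N:8]([Si](C)(C)C)[N:3]=[N:2][C@@H:5]1C`.

The first partner is `C[Si](C)(C)[N:8]=[N+:3]=[N-:2]`. Its three nitrogens stand in a row, N8, N3, N2, and N8 carries the silyl group with its three methyl groups. As drawn, N3 has the positive formal charge and N2 the negative one. The second partner is `CO/[CH:4]=[CH:5]/C`. Here C4 bears the methoxy group and C5 bears a methyl group. In the product, `CO[C@H:4]1[N:8]([Si](C)(C)C)[N:3]=[N:2][C@@H:5]1C`, the silylated N8 is joined to the methoxy carbon C4, and N2 is joined to the methyl carbon C5. The ring as drawn has five members, three nitrogens and two carbons. What else does the drawing ask for? C4-C5 drops to a single bond, and so does N8-N3, while a double bond remains between N3 and N2. At the saddle point the reacting atoms form a ring of five atoms.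

What do we want to know? Where on the path does the transition state lie? Do the bonds change in one go or in separate episodes? How high is the barrier? And where do the two new bonds stand at each end of the stretch?

Two conventions, so that we all speak the same language. For the bonding measures, the bond orders are of Wiberg's kind, in the IAO basis and the charges are IAO charges. For the energies, what follows is electronic energy at B3LYP-D3(BJ)/def2-SVP in the gas phase wherever nothing else is named, with each barrier counted from the complex of the two partners.

We start at the reactant end and look at the two gaps, nitrogen to carbon, on either side of the ring. In the calculation, at 1% of the stretch of the path in which the bonds change the electronic energy at B3LYP-D3(BJ)/def2-SVP in the gas phase is 13.3 kcal/mol above the complex of the two partners, with N8-C4 at 2.50 Å (bond order 0.05), N2-C5 at 2.54 Å (0.05).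

Now the shape of the path as a whole. Computed along the coordinate, along the path the bonds change in one stage. For the two new bonds we can mark a point each: N8-C4 is half changed at 56% of the stretch of the path in which the bonds change, and N2-C5 is half changed at 47% of that stretch.

Next, the top. On the same scale, the transition state lies at 41% of that stretch. And judged by how far the bond changes have come, the transition state is early. The height at the level of the geometry is a barrier of 24.8 kcal/mol in electronic energy above the complex of the two partners at B3LYP-D3(BJ)/def2-SVP in the gas phase. A single-point energy on the same geometry yields a barrier of 29.0 kcal/mol in electronic energy above the complex of the two partners at ωB97M-V/def2-TZVP//B3LYP-D3(BJ)/def2-SVP in the gas phase.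

Beyond the top we walk toward the product end and look once again at the same two contacts, N8 to C4 and N2 to C5, and at the energy that goes with them. On the product side, at 76% of the stretch of the path in which the bonds change the electronic energy at B3LYP-D3(BJ)/def2-SVP in the gas phase is 9.6 kcal/mol above the complex of the two partners, with N8-C4 at 1.84 Å (bond order 0.69), N2-C5 at 1.71 Å (0.82).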